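The question is how high the barrier lies for `C(F)(c1ccc(/[CH:4]=[CH:5]/C(=O)Nc2cc3c(cc2)nc(cc3N)CC)cc1)(F)F.[cH:6]1[cH:9][cH:1]o[cH:7]1>>c1(ccc(C(F)(F)F)cc1)[C@@H:4]1[C@@H:1]2O[C@@H:7]([CH:6]=[CH:9]2)[C@H:5]1C(=O)Nc1cc2c(nc(CC)cc2N)cc1` and how long the bonds that form are at the saddle point.

In the substrate, C5 and C4 are the two alkene carbons: C5 bears the amide carbonyl, and C4 bears the aryl ring with its trifluoromethyl group. The furan is a ring of five atoms. Its oxygen is bonded to C1 and C7, and its carbon chain runs C1, C9, C6, C7. In the product, C4-C1 and C5-C7 are new bonds, C5-C4 becomes single, C9-C6 becomes double, and the oxygen bridges C1 and C7. This is a Diels-Alder reaction.

The forecaster saw the drawings, the changing bonds, the method and the questions, and no number. The forecaster reasoned that the step should be costly because the furan would give up its aromatic stabilisation while the new sigma bonds would be only partly formed. It also expected weak activation of the alkene, because nitrogen donation should make the amide carbonyl a weak acceptor. The forecaster mistakenly thought the ring on that nitrogen would enrich it further, whereas an aromatic ring there draws on the nitrogen's lone pair. Conjugation of the alkene with the aryl ring and the carbonyl should also be lost at the saddle point. To the forecaster, the trifluoromethyl group would help only a little, acting from a distance. The attraction between the furan and the large substrate should be partly lost as well, which would add to the barrier.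

For the lengths, the forecaster pictured electron flow from the furan into the alkene. The forecaster reasoned that C4 would be the natural electrophilic site as the carbon beta to the carbonyl, and that C4-C1 should therefore be the shorter bond at the saddle point. Building charge at C5 should be stabilised by the amide carbonyl. The forecaster thought the electron-poor aryl ring on C4 would pull the other way and keep the difference between the bonds moderate.

The origin of energies and geometries is OrbMol v2 (a neural network potential). The potential was built to copy ωB97M-V with def2-TZVPD. Geometries and energies both include a correction from a small network trained on related steps at the potential's target DFT level. The zero is the complex of both partners, with gas-phase electronic energy.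

The calculation yields an activation barrier of 26.6 kcal/mol. The blind forecast of 25.0 kcal/mol for the barrier came out 1.6 kcal/mol too low. For the overall step there is a reaction energy that comes to -4.0 kcal/mol from the first minimum to the last. One arrangement and conformer of the partners was followed, and a lower one is not ruled out.

GFN2-xTB provided both the charges and the Wiberg bond orders. On this measure the saddle point has C4-C1 with a bond order of 0.37 at the saddle and C5-C7 with a bond order of 0.39. The alkene bond appears as C5-C4 with a bond order of 1.39. Within the furan ring the same structure has C1-C9 with a bond order of 1.30, C9-C6 with a bond order of 1.57 and C6-C7 with a bond order of 1.28.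

Now the lengths. The product has C4-C1 of length 1.57 Å at the product end and C5-C7 measuring 1.56 Å at the end of the path. The optimised saddle point shows C4-C1 at 2.12 Å. The forecast of 2.08 Å for C4-C1 lay 0.04 Å too short. The second new bond appears there as C5-C7 measuring 2.08 Å in the transition state. The guess of 2.32 Å for C5-C7 proved 0.24 Å too long. The carbonyl group on the alkene lies under the diene (endo), and the other approach is not told here.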